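Which bonds have to be made and broken in `C[C:8]#[N+:2][CH-:6]/[C:9](C(F)(F)F)=[N:3]/C>>C[c:8]1[n:2][cH:6][c:9](C(F)(F)F)[n:3]1C`? The step drawn here, read from left to right, is a ring closure of a C-imidoyl nitrile ylide to an imidazole.

One bond has to be made, C8-N3, and none has to be broken outright. The other three entries on your list are changes of order, and you can read them off the drawing once you know the reactant.

What does the reactant look like? It is an open chain of five labelled atoms: C8, N2, C6, C9, N3. Start at one end. C8 carries a methyl group and a triple bond to N2, and N2 carries the formal positive charge. N2 is singly bonded to C6, a carbon with one hydrogen and the formal negative charge. C6 is singly bonded to C9. C9 carries the trifluoromethyl group and a double bond to N3. N3 carries a second methyl group and closes the chain at the other end.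

Where does the new bond go? It joins the two ends of that chain, C8 and N3. Now take the order changes one at a time, using a Kekulé drawing of the product. C9-N3 drops to a single bond. C6-C9 rises to a double bond. C8-N2, triple in the reactant, becomes a double bond.

What about the substituents? Each stays on its atom: both methyl groups, the trifluoromethyl group and the hydrogen on C6. No atom is gained or lost, and the reactant and product are isomers.

And what is new in the product? It has a five-membered ring closed by C8-N3, N3 now bears three single bonds, and both formal charges are gone.

In this class one molecule passes through the saddle point; level, geometries and harmonic frequencies: B3LYP-D3(BJ)/def2-SVP; an ideal gas, 298.15 K, 1 atm; barriers count from the reactant at its lowest located minimum. From electronic to Gibbs free energy a barrier adds three changes: zero-point energy, thermal enthalpy, and entropy times minus the temperature. In electronic energy 1.5 kcal/mol, in free energy 1.8 kcal/mol: this reaction's correction comes to +0.3 kcal/mol. By itself the entropy term is +1.0 kcal/mol: on one molecule's way to the saddle point, translation and nearly all rotation stay as they were. Four in five of 43 counted reactions of the class show a correction from +0.2 kcal/mol to +1.1 kcal/mol, median +0.7 kcal/mol; here it lies inside that range. For a further reaction of the class: its electronic barrier plus 0.7 kcal/mol, margin 0.5 kcal/mol: enough in at least four of five counted reactions. Here: 1.5 kcal/mol plus 0.7 kcal/mol makes 2.2 kcal/mol, against 1.8 kcal/mol computed: 0.4 kcal/mol apart, inside the margin.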